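Two bonds have to be made in `C1C[N+:9]([O-:3])=[CH:5]C1.C[C:7](C)=[CH:4]C(F)F>>C[C:7]1(C)[C@@H:5]2CCC[N:9]2[O:3][C@H:4]1C(F)F`, C5-C7 and O3-C4, and no bond is drawn as broken. C5-N9 drops to a single bond, and C7-C4 drops to a single bond. The step drawn here, read from left to right, is a 1,3-dipolar cycloaddition of a nitrone to an alkene.

The five-membered ring of the nitrone holds N9, C5 and three methylene groups. N9 carries the positive formal charge, and O3, attached to N9, carries the negative one. C5 bears one hydrogen and is doubly bonded to N9. In the alkene, C7 bears two methyl groups, and C4 bears one hydrogen and the difluoromethyl group. Each new bond joins one end of the nitrone unit O3, N9, C5 to one end of the alkene unit C7, C4. O3, N9, C5, C7 and C4 therefore close a new five-membered ring in the product, fused to the old ring along C5-N9. In the product, O3 is joined to N9 and C4, and C5 is joined to N9, C7 and a methylene group of the old ring. C5 and C4 are both drawn as stereocentres, and the formal charges on N9 and O3 are gone. At the transition state the reacting atoms form a ring of five atoms, exo with the difluoromethyl group as the reference group.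

Unless something else is named, an energy here is an electronic energy at B3LYP-D3(BJ)/def2-SVP in the gas phase and a barrier is counted from the complex of the two partners. Bond orders are Wiberg bond orders in the IAO basis. The path has a single stage.

Where do C5-C7 and O3-C4 stand at a point on the climb? 26% of the way along the stretch of the path in which the bonds change, the electronic energy at B3LYP-D3(BJ)/def2-SVP in the gas phase lies 12.8 kcal/mol above the complex of the two partners; C5-C7 measures 2.42 Å (bond order 0.16), O3-C4 measures 2.27 Å (0.16). Where does the transition state lie? The transition state comes at 50% of the stretch of the path in which the bonds change. How high is that point? The climb comes out as a barrier that comes to 17.9 kcal/mol in electronic energy above the complex of the two partners at B3LYP-D3(BJ)/def2-SVP in the gas phase, next to a barrier that comes to 20.7 kcal/mol in electronic energy above the complex of the two partners at ωB97M-V/def2-TZVP//B3LYP-D3(BJ)/def2-SVP in the gas phase. How far have the two forming bonds come at the transition state? Early or late is judged here by the bond orders: on average the two forming bonds have come 42% of their way at the transition state (early under 40%, late over 60%), which makes it central; the place on the way, in per cent of the stretch, is a second measure.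

And where do C5-C7 and O3-C4 stand once the saddle point is passed? 99% of the way along the stretch of the path in which the bonds change, the electronic energy at B3LYP-D3(BJ)/def2-SVP in the gas phase lies 10.0 kcal/mol below the complex of the two partners; C5-C7 measures 1.60 Å (bond order 0.92), O3-C4 measures 1.51 Å (0.90). From the point at 99% of that stretch the energy has 6.5 kcal/mol yet to fall to the minimum at the product end of the path. The calculation gives a -16.5 kcal/mol reaction energy in electronic energy between the minima at the two ends of the path at B3LYP-D3(BJ)/def2-SVP in the gas phase.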